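Which bonds does the step `C[N+:5](=[CH2:4])[N-:8]C(=O)c1ccccc1.FC(F)(F)[C:6]#[CH:1]>>C[N:5]1[CH2:4][C:6](C(F)(F)F)=[CH:1][N:8]1C(=O)c1ccccc1` make and break, and what margin belongs to its barrier? As drawn, from left to right, this step is a 1,3-dipolar cycloaddition of an azomethine imine to an alkyne.

Two bonds have to be made, C4-C6 and N8-C1, and each joins an atom of the azomethine imine to an atom of the alkyne. Two drawn bonds give up bond order: C4-N5 drops to a single bond, and C6-C1 drops to a double bond. The azomethine imine reacts through a chain of three atoms, C4, N5 and N8. C4 is a methylene end, doubly bonded to N5. N5 carries a formal positive charge and a methyl group, and a single bond links it to N8. N8 carries a formal negative charge and a benzoyl group, bonded through the carbonyl carbon. The alkyne has its triple bond between C6 and C1. C6 bears a trifluoromethyl group, and C1 is the terminal carbon, with one hydrogen. The new feature of the product is a five-membered ring of N5, C4, C6, C1 and N8, with two adjacent nitrogens and one double bond, C6-C1. In that ring C4 is a saturated carbon with two hydrogens, C6 is bonded to C4 and to its trifluoromethyl group, C1 is bonded to N8 and to its hydrogen, and N5 and N8 carry no formal charge.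

One level throughout, B3LYP-D3(BJ)/def2-SVP, geometries and harmonic frequencies included; 298.15 K, ideal gases at 1 atm each; in this class two molecules meet at the saddle point; each barrier is taken from the separated molecules. From electronic to Gibbs free energy a barrier adds three changes: zero-point energy, thermal enthalpy, and entropy times minus the temperature. This step's barrier is 2.0 kcal/mol in electronic energy and 14.6 kcal/mol in free energy: a correction of +12.6 kcal/mol. By itself the entropy term is +12.0 kcal/mol: two molecules that moved freely are one unit at the saddle point, and that motion is now vibration. Over 65 counted steps of the class: a median correction of +13.2 kcal/mol, +11.8 kcal/mol to +15.0 kcal/mol for four in five; this step's correction lies inside that range. To estimate a further step of this class, add 13.2 kcal/mol to its electronic barrier and expect to be within 1.8 kcal/mol, as for at least four in five counted steps. Checked on this step itself: 15.2 kcal/mol from the rule, 14.6 kcal/mol from the calculation, a distance of 0.6 kcal/mol, inside the margin.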